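Two bonds are at stake in `C[C:6]#[C:1][CH2:9][N@@+:2](C)(Cc1ccccc1)[O-:4]>>C[C:6](=[C:1]=[CH2:9])[O:4][N:2](C)Cc1ccccc1`: the new one is C6-O4, and the one that breaks is C9-N2. As drawn, from left to right, this step is a [2,3] shift of propargylamine N-oxides to O-allenyl hydroxylamines.

Reading the drawing the way I read any scheme, N2 on the left carries a formal plus and O4 a formal minus. N2 also holds a methyl group and a benzyl group, and both are still there on the right. C9 is the methylene carbon on nitrogen, and C6 is the alkyne carbon that bears the other methyl group. In the product O4 is bonded to both N2 and C6, N2 has lost C9, and the formal charges are gone. The carbon chain has to reorganise as well: C1-C9 rises to a double bond, and C6-C1 is drawn triple on the left and double on the right. The alkyne has become an allene.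

That much comes from the drawing. A barrier in a paper is always a barrier at some level, and that is the part I want to look at here. The saddle point and the minima on both sides were optimised at B3LYP-D3(BJ)/def2-SVP in the gas phase, and every other level here is a single point on those structures. How high is the barrier, and how far does the number differ from level to level? Where does the reaction energy land at each of them?

What follows is electronic energy at B3LYP-D3(BJ)/def2-SVP in the gas phase, with each barrier counted from the reactant at its lowest located minimum, wherever nothing else is named. The reference value is a barrier of 15.9 kcal/mol at B3LYP-D3(BJ)/def2-SVP in the gas phase, in electronic energy, above the reactant at its lowest located minimum. The single points open with a barrier of 16.2 kcal/mol at B3LYP/6-31G(d)//B3LYP-D3(BJ)/def2-SVP in the gas phase, in electronic energy, above the reactant at its lowest located minimum. Next comes a barrier of 15.5 kcal/mol at B3LYP/def2-SVP//B3LYP-D3(BJ)/def2-SVP in the gas phase, in electronic energy, above the reactant at its lowest located minimum. The third single point yields a barrier of 20.8 kcal/mol at PBE0-D3(BJ)/def2-TZVP//B3LYP-D3(BJ)/def2-SVP in the gas phase, in electronic energy, above the reactant at its lowest located minimum. The fourth yields a barrier of 21.3 kcal/mol at ωB97X-D/def2-SVP//B3LYP-D3(BJ)/def2-SVP in the gas phase, in electronic energy, above the reactant at its lowest located minimum. The set closes with a barrier of 26.9 kcal/mol at M06-2X/def2-TZVP//B3LYP-D3(BJ)/def2-SVP in the gas phase, in electronic energy, above the reactant at its lowest located minimum.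

Now the product end of the path, for the same six levels. The reference here is a -15.4 kcal/mol reaction energy at B3LYP-D3(BJ)/def2-SVP in the gas phase, in electronic energy, between the reactant and the product, each at its lowest located minimum. The single points open with a -16.5 kcal/mol reaction energy at B3LYP/6-31G(d)//B3LYP-D3(BJ)/def2-SVP in the gas phase, in electronic energy, between the reactant and the product, each at its lowest located minimum. Next comes a -17.6 kcal/mol reaction energy at B3LYP/def2-SVP//B3LYP-D3(BJ)/def2-SVP in the gas phase, in electronic energy, between the reactant and the product, each at its lowest located minimum. The third single point yields a -11.0 kcal/mol reaction energy at PBE0-D3(BJ)/def2-TZVP//B3LYP-D3(BJ)/def2-SVP in the gas phase, in electronic energy, between the reactant and the product, each at its lowest located minimum. The fourth yields a -15.1 kcal/mol reaction energy at ωB97X-D/def2-SVP//B3LYP-D3(BJ)/def2-SVP in the gas phase, in electronic energy, between the reactant and the product, each at its lowest located minimum. The set closes with a -8.7 kcal/mol reaction energy at M06-2X/def2-TZVP//B3LYP-D3(BJ)/def2-SVP in the gas phase, in electronic energy, between the reactant and the product, each at its lowest located minimum.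

Back to the barrier, then: how far does each single point stand from the reference value? Taking them in the same order, going from B3LYP-D3(BJ)/def2-SVP to B3LYP/6-31G(d)//B3LYP-D3(BJ)/def2-SVP, in electronic energy in the gas phase, moves the barrier, counted from the reactant at its lowest located minimum, by 0.3 kcal/mol: the two values count as about the same. For the second single point, going from B3LYP-D3(BJ)/def2-SVP to B3LYP/def2-SVP//B3LYP-D3(BJ)/def2-SVP, in electronic energy in the gas phase, moves the barrier, counted from the reactant at its lowest located minimum, by 0.4 kcal/mol: the two values count as about the same. For the third, going from B3LYP-D3(BJ)/def2-SVP to PBE0-D3(BJ)/def2-TZVP//B3LYP-D3(BJ)/def2-SVP, in electronic energy in the gas phase, raises the barrier, counted from the reactant at its lowest located minimum, by 4.9 kcal/mol. For the fourth, going from B3LYP-D3(BJ)/def2-SVP to ωB97X-D/def2-SVP//B3LYP-D3(BJ)/def2-SVP, in electronic energy in the gas phase, raises the barrier, counted from the reactant at its lowest located minimum, by 5.4 kcal/mol. Finally, going from B3LYP-D3(BJ)/def2-SVP to M06-2X/def2-TZVP//B3LYP-D3(BJ)/def2-SVP, in electronic energy in the gas phase, raises the barrier, counted from the reactant at its lowest located minimum, by 11.0 kcal/mol.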